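What happens to the barrier of this step of acetic acid with guanidine when the calculation changes, and what do I allow for on a next step of the same sort?

Start with the drawing, `C[C:8](O)=[O:7].N[C:1](N)=[NH:2]>>C[C@:8]1(O)[O:7][C:1](N)(N)[NH:2]1`: on the left stand acetic acid, whose C8 carries a methyl group and a hydroxyl group beside its double bond to O7, and guanidine, whose C1 carries two amino groups beside its double bond to N2, a nitrogen with one hydrogen. The steps classed with this one are steps that start from two molecules, taken from a public data set and computed anew; they share one pattern of bonds with it: a carbon-nitrogen bond forms, a carbon-oxygen bond forms, a carbon-nitrogen double bond becomes a single bond and a carbon-oxygen double bond becomes a single bond. For the class it counts which bonds change and which of them share an atom, nothing else in the molecules; no member has more than 9 non-hydrogen atoms.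

Here two bonds form: C8-N2, which joins the doubly bonded nitrogen of guanidine to the carbonyl carbon of the acid, and O7-C1, which joins the carbonyl oxygen to the central carbon of guanidine. C8-O7 drops to a single bond, and C1-N2 drops to a single bond. The product `C[C@@:8]1(O)[NH:2][C:1](N)(N)[O:7]1` has a new four-membered ring of C8, O7, C1 and N2. In it C8 bears the methyl group, the hydroxyl group, O7 and N2, and C1 bears two amino groups, O7 and N2. With four different groups on it, C8 is drawn with a defined configuration.

The geometries come from B3LYP-D3(BJ)/def2-SVP; the barriers, electronic energies in the gas phase, count from the separated molecules. This step's barrier is 28.0 kcal/mol at B3LYP-D3(BJ)/def2-SVP and 30.3 kcal/mol at ωB97M-V/def2-TZVP: it moves by +2.3 kcal/mol. That move has a median of +1.0 kcal/mol in its class (88 steps computed alike) and runs from -0.4 kcal/mol to +2.4 kcal/mol in eight of ten: this step lies inside that span. A median move of +1.0 kcal/mol is less than the scatter around it: the allowance counts for more than the median; take the barrier at B3LYP-D3(BJ)/def2-SVP of a next step computed alike and add the median of its class; the barrier at ωB97M-V/def2-TZVP should lie within 1.4 kcal/mol of that: eight of ten or more of the counted steps lay inside. This step's own barriers, 28.0 kcal/mol at B3LYP-D3(BJ)/def2-SVP and 30.3 kcal/mol at ωB97M-V/def2-TZVP, differ by 2.3 kcal/mol; the class's median added gives a sum of 29.0 kcal/mol, 1.3 kcal/mol away: within the allowance. This step is one of the 88 steps counted.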